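Here are the bonds you have to make and break, in the step as drawn: `C[C:5]#[N+:3][CH-:9]/[C:2](C)=[C:6](/Oc1ccccc1)[CH3:4]>>C/[CH:5]=[N:3]/[CH:9]=[C:2](/C)[C:6](Oc1ccccc1)=[CH2:4]`. H4-C5 forms and H4-C4 breaks. As drawn, from left to right, this step is a [1,6] shift of hydrogen from a methyl group, cis to the dipole on the far carbon of the vinyl group, to the nitrile carbon of a C-vinyl nitrile ylide, giving a 2-azatriene. Now walk along the chain. C4 is the methyl carbon on C6, and C6 also carries the phenoxy oxygen. C6 is joined to C2, C2 to C9, C9 to N3, and N3 to the nitrile carbon C5. What happens to the skeleton as the hydrogen travels from C4 to C5? C4-C6 rises to a double bond, C6-C2 drops to a single bond, C2-C9 rises to a double bond, and N3-C5 drops from a triple to a double bond.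

The structures tell you what has to move. They leave the height of the pass open. How high is the saddle point? Does that height stay put when you change the kind of energy you count? And where does the step end up?

We need a convention for the numbers: energies are given in electronic energy at ωB97M-V/def2-TZVP//B3LYP-D3(BJ)/def2-SVP in the gas phase and a barrier is counted from the minimum at the reactant end of the path, unless something else is named. Start with the saddle point itself: the calculation gives a barrier of 12.5 kcal/mol in electronic energy above the minimum at the reactant end of the path at ωB97M-V/def2-TZVP//B3LYP-D3(BJ)/def2-SVP in the gas phase.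

What comes next? The step has a barrier of 10.5 kcal/mol in electronic energy with zero-point energy above the minimum at the reactant end of the path at ωB97M-V/def2-TZVP//B3LYP-D3(BJ)/def2-SVP in the gas phase. At B3LYP-D3(BJ)/def2-SVP in the gas phase, electronic energy with zero-point energy in place of electronic energy lowers the barrier, counted from the minimum at the reactant end of the path, by 2.0 kcal/mol. Take the next kind along, and the step has a barrier of 9.5 kcal/mol in enthalpy above the minimum at the reactant end of the path at ωB97M-V/def2-TZVP//B3LYP-D3(BJ)/def2-SVP in the gas phase.

The free energy of activation is the difference in Gibbs energy between the saddle point and the reactant minimum at a chosen temperature and standard state, the quantity that sits in the exponent of the rate expression. With every mode treated as harmonic, you get a barrier of 12.5 kcal/mol in free energy (harmonic, 1 atm) above the minimum at the reactant end of the path at ωB97M-V/def2-TZVP//B3LYP-D3(BJ)/def2-SVP in the gas phase. At B3LYP-D3(BJ)/def2-SVP in the gas phase, free energy (harmonic, 1 atm) in place of electronic energy moves the barrier, counted from the minimum at the reactant end of the path, by 0.0 kcal/mol: the two values count as about the same. What changes when the low modes are handled differently? The calculation places the step at a barrier of 11.9 kcal/mol in free energy (low modes after Grimme, 1 atm) above the minimum at the reactant end of the path at ωB97M-V/def2-TZVP//B3LYP-D3(BJ)/def2-SVP in the gas phase.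

Now change the standard state. The harmonic treatment then gives a barrier of 12.5 kcal/mol in free energy (harmonic, 1 M) above the minimum at the reactant end of the path at ωB97M-V/def2-TZVP//B3LYP-D3(BJ)/def2-SVP in the gas phase. With the low modes treated as before, you have a barrier of 11.9 kcal/mol in free energy (low modes after Grimme, 1 M) above the minimum at the reactant end of the path at ωB97M-V/def2-TZVP//B3LYP-D3(BJ)/def2-SVP in the gas phase.

Where does the step lead? It leads to `[CH2:4]=[C:6](Oc1ccccc1)/[C:2](C)=[CH:9]\[N:3]=[CH:5]\C`, with the former H4 now on C5. The path has a reaction energy of -20.1 kcal/mol in electronic energy between the minima at the two ends of the path at B3LYP-D3(BJ)/def2-SVP in the gas phase. The step has a reaction energy of -25.5 kcal/mol in electronic energy between the minima at the two ends of the path at ωB97M-V/def2-TZVP//B3LYP-D3(BJ)/def2-SVP in the gas phase.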